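`CO[C:7](=[O:4])[N-:2][N+:6]#[C:3]C#N>>CO[c:7]1[o:4][c:3](C#N)[n:6][n:2]1`

`CO[C:7](=[O:4])[N-:2][N+:6]#[C:3]c1ccc(C(F)(F)F)cc1>>CO[c:7]1[o:4][c:3](-c2ccc(C(F)(F)F)cc2)[n:6][n:2]1`

The two reactions drawn here belong to one class: read from left to right, each is a ring closure of an N-acyl nitrile imine to a 1,3,4-oxadiazole.

The single change between the two structures lies on C3: the cyano member carries a cyano group there, and the 4-(trifluoromethyl)phenyl member carries a benzene ring bearing a trifluoromethyl group para to C3. All other atoms of the two reactants are the same. Each reactant is an open chain in which a methoxy group stands on C7, C7 carries the carbonyl oxygen O4 and is bonded to N2, N2 is bonded to N6, and N6 is joined to C3 by a triple bond. N2 bears a formal negative charge and N6 a formal positive charge. In both reactions, the new bond C3-O4 closes the ring, and no bond breaks. C7-O4 drops to a single bond. N2-C7 rises to a double bond. C3-N6, drawn triple in the reactant, is drawn double in the product. The ring holds five atoms: O4, C3, N6, N2 and C7. The varied group is attached directly to C3, an atom of the new bond. Both products are neutral, with no formal charges; each keeps the methoxy group on C7 and its own varied group on C3.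

Gaps of 1.0 kcal/mol or less are left uncalled; the numbers compared are electronic energies in the gas phase; the geometries come from B3LYP-D3(BJ)/def2-SVP for both levels; both members' barriers are counted from the reactant at its lowest located minimum.

The barriers at B3LYP-D3(BJ)/def2-SVP are 14.1 kcal/mol for the cyano member and 9.2 kcal/mol for the 4-(trifluoromethyl)phenyl member; the 4-(trifluoromethyl)phenyl member's is the lower by 4.9 kcal/mol.

At B3LYP-D3(BJ)/def2-TZVP the barrier is 12.9 kcal/mol for the cyano member and 8.9 kcal/mol for the 4-(trifluoromethyl)phenyl member; the gap is 4.0 kcal/mol, and the lower barrier is the 4-(trifluoromethyl)phenyl member's.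

The cyano member's barrier moves by -1.2 kcal/mol from B3LYP-D3(BJ)/def2-SVP to B3LYP-D3(BJ)/def2-TZVP, the 4-(trifluoromethyl)phenyl member's by -0.3 kcal/mol; taken as the 4-(trifluoromethyl)phenyl member's barrier less the cyano member's, the gap is -4.9 kcal/mol at B3LYP-D3(BJ)/def2-SVP and -4.0 kcal/mol at B3LYP-D3(BJ)/def2-TZVP, a move of 0.9 kcal/mol.

Taking the counted pairs of the class together, 56 pairs of 53 reactions, a gap moves by 0.3 kcal/mol in the median where a barrier moves by 0.2 kcal/mol (sizes alone), and by 0.4 kcal/mol or less in eight pairs of ten; the order that is called at B3LYP-D3(BJ)/def2-SVP, in 28 pairs, stands at B3LYP-D3(BJ)/def2-TZVP in 28, is turned round in none and is too close to call in none; the count holds this pair too.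

Where a further pair of the class comes in, take the gap at B3LYP-D3(BJ)/def2-SVP as the estimate of the gap at B3LYP-D3(BJ)/def2-TZVP, usually to within 0.4 kcal/mol; a single barrier moves no further here than a gap: 0.2 kcal/mol in the median against 0.3 kcal/mol; what is counted is how the change of level carries through a pair, not the error of either level.

This pair's gap moves by 0.9 kcal/mol, beyond the 0.4 kcal/mol that eight of ten keep; the pair's order holds: the 4-(trifluoromethyl)phenyl member has the lower barrier at B3LYP-D3(BJ)/def2-SVP and at B3LYP-D3(BJ)/def2-TZVP.

How often such an estimate holds was counted on some computed cases of the class; for further cases it may hold less often.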